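`CC(=O)OCc1cc[c:9]([O:6][C:2](C)=[S:4])cc1`

A: C9-S4 has to be made and C9-O6 has to be broken in `CC(=O)OCc1cc[c:9]([O:6][C:2](C)=[S:4])cc1>>CC(=O)OCc1cc[c:9]([S:4][C:2](C)=[O:6])cc1`.

B: Place those labels in the drawn molecule for me.

A: C9 is a carbon of the benzene ring. It carries O6 on the left of the arrow and S4 on the right. Across the ring from C9 stands the carbon that bears the side chain, a methylene group joined to the oxygen of an acetate ester. That side chain carries no label and is drawn alike in both structures.

B: Now C2.

A: C2 carries a methyl group and is bonded to both O6 and S4 on each side of the arrow. In the reactant, O6 is singly bonded to C2 and S4 is doubly bonded to it. In the product the two have swapped, so O6-C2 rises to a double bond and C2-S4 drops to a single bond.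

B: So C9 trades O6 for S4, while O6, C2 and S4 stay joined on both sides of the arrow.

A: That is the change as drawn.

A: As drawn, from left to right, this step is a 1,3 shift of an aryl group from oxygen to sulfur in O-aryl thiono compounds.

B: Then take us along the path, and keep C9 in view. Its two bonds are the ones I want to watch.

A: Here the level is B3LYP-D3(BJ)/def2-SVP in the gas phase, energies are told in electronic energy and a barrier is measured from the minimum at the reactant end of the path, save where something else is named. Bond orders are Wiberg bond orders in the IAO basis.

B: At a point on the climb, how long are C9-S4 and C9-O6?

A: 26% into the stretch of the path in which the bonds change, the electronic energy at B3LYP-D3(BJ)/def2-SVP in the gas phase stands at 32.7 kcal/mol above the minimum at the reactant end of the path; C9-S4 is 2.42 Å long (bond order 0.23), C9-O6 is 1.65 Å long (0.74).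

B: Where does the transition state lie?

A: The transition state is reached at 49% of the stretch of the path in which the bonds change.

B: Is that transition state early or late?

A: Early or late is judged here by the bond orders: on average the two forming and breaking bonds have come 54% of their way at the transition state (early under 40%, late over 60%), which makes it central; the place on the way, in per cent of the stretch, is a second measure.

B: How high is the barrier?

A: The calculation gives a barrier that comes to 41.5 kcal/mol in electronic energy above the minimum at the reactant end of the path at B3LYP-D3(BJ)/def2-SVP in the gas phase. Beside it stands a barrier that comes to 43.5 kcal/mol in electronic energy above the minimum at the reactant end of the path at ωB97M-V/def2-TZVP//B3LYP-D3(BJ)/def2-SVP in the gas phase.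

B: Further along the descent, how do C9-S4 and C9-O6 stand?

A: 76% into the stretch of the path in which the bonds change, the electronic energy at B3LYP-D3(BJ)/def2-SVP in the gas phase stands at 29.5 kcal/mol above the minimum at the reactant end of the path; C9-S4 is 2.12 Å long (bond order 0.86), C9-O6 is 2.11 Å long (0.12). From the point at 76% of that stretch the energy has 40.4 kcal/mol yet to fall to the minimum at the product end of the path. The step has a reaction energy of -10.9 kcal/mol in electronic energy between the minima at the two ends of the path at B3LYP-D3(BJ)/def2-SVP in the gas phase.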